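`C[Si](C)(C)C[N:2]=[N+:3]=[N-:9].C[C:5]#[C:4]Br>>C[Si](C)(C)C[n:2]1[n:3][n:9][c:4](Br)[c:5]1C`

`CC(C)(C)[N:2]=[N+:3]=[N-:9].C[C:5]#[C:4]Br>>CC(C)(C)[n:2]1[n:3][n:9][c:4](Br)[c:5]1C`

Taken from left to right as drawn, the one reaction is a 1,3-dipolar cycloaddition of an azide to an alkyne and so is the other.

Both reactions start from the same alkyne, with the triple bond between C5 and C4, a methyl group on C5 and bromine on C4, and both start from an azide, the nitrogen chain N2, N3, N9. On the left-hand side of the (trimethylsilyl)methyl member and of the tert-butyl member stand two separate molecules, the azide and the alkyne. On the right-hand side of each stands one molecule, with a ring of five atoms: N2, N3, N9, C4 and C5. In both members the right-hand side has two bonds that the left-hand side lacks, N2-C5 and N9-C4. Gone are the triple bond between C5 and C4, the open azide chain and its formal charges on N3 and N9; N2-N3, N3-N9 and C5-C4 are ring bonds on the right-hand side. The one group that changes from one member to the other is the group on N2. In the (trimethylsilyl)methyl member, a methylene carbon on N2 carries a silicon atom with three methyl groups. In the tert-butyl member, the carbon on N2 carries three methyl groups itself. On the left-hand side this group stands on the end nitrogen of the azide chain, and on the right-hand side on the same atom as a ring nitrogen, so on both sides it stands on an atom whose bonds change.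

Either member's reaction energy is a difference between the separate, relaxed molecules of the two sides: right-hand side less left-hand side; neither the kind of energy nor the medium changes: each number is an electronic reaction energy in the gas phase; the four numbers rest on the structures optimised at B3LYP-D3(BJ)/def2-SVP; a difference of 1.0 kcal/mol or less is too close to call; above that, the lower reaction energy is the more negative or less positive one.

The reaction energies at B3LYP/def2-SVP are -71.2 kcal/mol (the (trimethylsilyl)methyl member) and -65.3 kcal/mol (the tert-butyl member): the (trimethylsilyl)methyl member is lower in reaction energy by 5.9 kcal/mol.

Taken at B3LYP-D3(BJ)/def2-SVP, the reaction energy is -79.4 kcal/mol in the (trimethylsilyl)methyl member's case and -73.6 kcal/mol in the tert-butyl member's: the (trimethylsilyl)methyl member is lower in reaction energy by 5.8 kcal/mol.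

The difference, the tert-butyl member's reaction energy less the (trimethylsilyl)methyl member's, is what a formal exchange would cost or give: the tert-butyl member's reaction forwards together with the (trimethylsilyl)methyl member's backwards.

As the level changes, the (trimethylsilyl)methyl member's reaction energy shifts by -8.2 kcal/mol, the tert-butyl member's by -8.3 kcal/mol; that takes the difference from +5.9 kcal/mol to +5.8 kcal/mol: a change of 0.1 kcal/mol.

Within the class (420 counted pairs from 327 reactions), signs aside, the median is 6.4 kcal/mol for a reaction energy's shift and 0.5 kcal/mol for a difference's change, and 1.0 kcal/mol bounds the change in eight pairs out of ten; a lower member is named at B3LYP/def2-SVP in 267 pairs; at B3LYP-D3(BJ)/def2-SVP that member stays lower in 229, gives way in 3, and the call is too close in 35; that count includes this pair.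

In the case of one more pair from this class, the difference at B3LYP/def2-SVP serves as the estimate at B3LYP-D3(BJ)/def2-SVP, to within 1.0 kcal/mol eight times out of ten; in 229 of the 267 ranked pairs the lower member stays the same; for a single reaction energy the median shift is 6.4 kcal/mol, two times the difference's 0.5 kcal/mol or more; agreement between the two settings is counted; the accuracy of either level is a separate matter.

This pair: a change of 0.1 kcal/mol in the difference, within the 1.0 kcal/mol that covers eight pairs in ten; the ranking is the same both times: the (trimethylsilyl)methyl member lies lower at B3LYP/def2-SVP and at B3LYP-D3(BJ)/def2-SVP.

How often such an estimate holds was counted on some computed cases of the class; for further cases it may hold less often.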